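Notes to self: azide plus unsymmetrical alkyne, two ways to join them. Both paths start from the same two structures, the azide `CS(=O)(=O)[N:8]=[N+:3]=[N-:9]` and the alkyne `CC(C)[C:4]#[C:6]C`. Reading the azide along its chain, the methylsulfonyl group is bonded to N8, N3 is the middle nitrogen, and N9 is the terminal one, with no other group on it. The alkyne has two different ends: C4 bears the isopropyl group and C6 bears the methyl group. Each alkyne carbon has to take up one end of the azide, and there are two ways to pair them.

Path 1 pairs N8 with C6 and N9 with C4: `CS(=O)(=O)[N:8]=[N+:3]=[N-:9].CC(C)[C:4]#[C:6]C>>CC(C)[c:4]1[n:9][n:3][n:8](S(C)(=O)=O)[c:6]1C`. Its new bonds are N8-C6 and N9-C4. In the product `C[c:6]1[c:4](C(C)C)[n:9][n:3][n:8]1S(C)(=O)=O`, the nitrogen with the methylsulfonyl group is joined to the methyl-bearing carbon, and the isopropyl-bearing carbon is joined to N9.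

Path 2 swaps the partners: `CS(=O)(=O)[N:8]=[N+:3]=[N-:9].CC(C)[C:4]#[C:6]C>>CC(C)[c:4]1[n:8](S(C)(=O)=O)[n:3][n:9][c:6]1C`. Its new bonds are N8-C4 and N9-C6. In the product `C[c:6]1[n:9][n:3][n:8](S(C)(=O)=O)[c:4]1C(C)C`, the methylsulfonyl nitrogen has the isopropyl-bearing carbon as its ring neighbour, and the methyl-bearing carbon is joined to N9.

Either product is a five-membered ring of two carbons and three nitrogens. Both products hold the same atoms; what differs is where the two alkyl groups stand relative to the methylsulfonyl group.

Open questions, in order. How far have the new bonds come at each transition state? Does swapping the partners change that? How high is the barrier on each path? Is there a gap between the two, and how big is it? And what about the products?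

For the progress figures, by bond order is meant the Wiberg bond order in the IAO basis, at B3LYP-D3(BJ)/def2-SVP. Path 1 comes up for its two new bonds. N8-C6 has made 17% of its change in bond order at the transition state of path 1, and N9-C4 has made 24% of its change in bond order. Now path 2, with the partners swapped on the alkyne: N8-C4 has made 17% of its change in bond order at the transition state of path 2, and N9-C6 has made 24% of its change in bond order. As for the position along the path, the transition state is early in both paths.

Next, the energies, with a convention for these notes: here the level is ωB97M-V/def2-TZVP//B3LYP-D3(BJ)/def2-SVP in the gas phase, energies are told in electronic energy and a barrier is measured from the separated molecules, save where something else is named. For the two saddle points, the barrier in electronic energy above the separated molecules at ωB97M-V/def2-TZVP//B3LYP-D3(BJ)/def2-SVP in the gas phase on path 1, 18.7 kcal/mol, and that on path 2, 18.6 kcal/mol, are about the same. How wide is the gap between them? The barrier in electronic energy above the separated molecules at ωB97M-V/def2-TZVP//B3LYP-D3(BJ)/def2-SVP in the gas phase of path 2 and that of path 1 lie 0.1 kcal/mol apart, which counts as about the same. On the verdict, path 2 and path 1 lie too close to name a winner.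

Back to the forming bonds at the two saddle points, this time side by side. The two paths are about the same in the mean share of their change in bond order that the two forming bonds have made and the synchronicity, all at the transition state. What does differ is the pairing itself: in path 1, N8 meets the methyl-bearing C6, and in path 2, N8 meets the isopropyl-bearing C4.

What about the two products relative to the starting pair? In the calculation, the reaction energy in electronic energy between the separate, relaxed molecules of the two sides at ωB97M-V/def2-TZVP//B3LYP-D3(BJ)/def2-SVP in the gas phase on path 2, -63.9 kcal/mol, is higher than that on path 1, -65.6 kcal/mol.

Does the pair of barriers move with the level of theory? For the geometry's own level, the barrier in electronic energy above the separated molecules at B3LYP-D3(BJ)/def2-SVP in the gas phase on path 1, 12.4 kcal/mol, and that on path 2, 11.9 kcal/mol, are about the same.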